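Note to self: start with the groups on and next to the reacting atoms in `C=CC[N+:8](=[CH2:2])[O-:4].C/[CH:6]=[CH:1]/C>>C=CC[N:8]1[CH2:2][C@@H:6](C)[C@H:1](C)[O:4]1`. The step drawn here, read from left to right, is a 1,3-dipolar cycloaddition of a nitrone to an alkene.

The nitrone carries an allyl group on N8, attached through its methylene carbon. N8 also holds O4 and C2, and it has the formal positive charge. O4 has the formal negative charge and no other neighbour. C2 is a bare methylene end: two hydrogens, with a double bond to N8. The allyl group has a carbon-carbon double bond of its own, set apart from N8 by that methylene carbon. It carries no label, and it stands unchanged in the product.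

The alkene is symmetric as drawn. C6 and C1 each bear one hydrogen and one methyl group, and the two methyl groups lie trans across the double bond.

Two bonds form: C2-C6 joins the methylene end of the nitrone to one alkene carbon, and O4-C1 joins the oxygen to the other. C2-N8 drops to a single bond, and C6-C1 drops to a single bond. N8-O4 is a single line on both sides of the drawing. At the saddle point the reacting atoms C2, C6, C1, O4 and N8 form a ring of five atoms.

New in the product is a saturated ring of five atoms with nitrogen and oxygen as neighbours. N8 and O4 are now neutral, N8 still bears the allyl group, and C6 and C1 are drawn as stereocentres, each with its methyl group.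

Geometries from B3LYP-D3(BJ)/def2-SVP; on them electronic energies in the gas phase, barriers from the separated molecules. Between B3LYP-D3(BJ)/def2-SVP and B3LYP-D3(BJ)/def2-TZVP this step's barrier moves by +4.8 kcal/mol: from 8.0 kcal/mol to 12.8 kcal/mol. Of its class 299 steps are computed alike: for them that move has a median of +5.5 kcal/mol, and eight of ten lie between +4.3 kcal/mol and +6.6 kcal/mol: this step lies inside that span. For a next step of this class computed alike: add the class's median to the barrier at B3LYP-D3(BJ)/def2-SVP and allow for 1.2 kcal/mol: so near the sum came to the barrier at B3LYP-D3(BJ)/def2-TZVP in eight of ten or more of these steps. Held against this step: the sum, 13.5 kcal/mol, lies 0.7 kcal/mol from the barrier at B3LYP-D3(BJ)/def2-TZVP, 12.8 kcal/mol: inside the allowance.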